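Two bonds have to be made in `c1csc([C:7]#[N+:2][O-:3])c1.C/[CH:4]=[CH:8]\Br>>C[C@H:4]1[C:7](c2cccs2)=[N:2][O:3][C@H:8]1Br`: C7-C4 and O3-C8. As drawn, no bond breaks outright. C4-C8 starts as the alkene double bond, with a methyl group on C4 and bromine on C8, and it drops to a single bond. C7-N2 is drawn triple on the left and double on the right. The thiophene ring on C7 is drawn unchanged on both sides. Now trace the new ring in the product: C7 to N2, N2 to O3, O3 to C8, C8 to C4, and C4 back to C7, so a five-membered ring closes. The step drawn here, read from left to right, is a 1,3-dipolar cycloaddition of a nitrile oxide to an alkene.

At the saddle point the reacting atoms form a ring of five atoms. That saddle point and the minima on both sides were optimised at B3LYP-D3(BJ)/def2-SVP, and every other level here is a single point on those structures. Two things are open for anyone planning this step. How high is the barrier at each level? And what does each level say about the energy of the whole step? Here the level is B3LYP-D3(BJ)/def2-SVP in the gas phase, energies are told in electronic energy and a barrier is measured from the separated molecules, save where something else is named.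

Start with the geometry's own level, which has a barrier that comes to 11.7 kcal/mol above the separated molecules, in electronic energy at B3LYP-D3(BJ)/def2-SVP in the gas phase. A single point with another basis set brings a barrier that comes to 13.9 kcal/mol above the separated molecules, in electronic energy at B3LYP-D3(BJ)/def2-TZVP//B3LYP-D3(BJ)/def2-SVP in the gas phase. A single point with another functional on that same basis set gives a barrier that comes to 18.2 kcal/mol above the separated molecules, in electronic energy at ωB97X-D/def2-TZVP//B3LYP-D3(BJ)/def2-SVP in the gas phase.

Now the other end of the step, the product against the two starting molecules. The geometry's own level has a -43.1 kcal/mol reaction energy between the separate, relaxed molecules of the two sides, in electronic energy at B3LYP-D3(BJ)/def2-SVP in the gas phase. The single point with the other basis set has a -39.6 kcal/mol reaction energy between the separate, relaxed molecules of the two sides, in electronic energy at B3LYP-D3(BJ)/def2-TZVP//B3LYP-D3(BJ)/def2-SVP in the gas phase. The single point with the other functional has a -45.1 kcal/mol reaction energy between the separate, relaxed molecules of the two sides, in electronic energy at ωB97X-D/def2-TZVP//B3LYP-D3(BJ)/def2-SVP in the gas phase.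

Back to the barrier, with each single point set beside the geometry's own level, in the same order. For the basis set, going from B3LYP-D3(BJ)/def2-SVP to B3LYP-D3(BJ)/def2-TZVP//B3LYP-D3(BJ)/def2-SVP, in electronic energy in the gas phase, raises the barrier, counted from the separated molecules, by 2.2 kcal/mol. With the other functional as well, going from B3LYP-D3(BJ)/def2-SVP to ωB97X-D/def2-TZVP//B3LYP-D3(BJ)/def2-SVP, in electronic energy in the gas phase, raises the barrier, counted from the separated molecules, by 6.5 kcal/mol.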